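`C/[N:8]=[N+:5](\C)[N-:4]C(=O)C(F)(F)F.C/[CH:2]=[CH:1]\C`

Two bonds have to be made here, N8-C2 and N4-C1, and you read them off this drawing: `C/[N:8]=[N+:5](\C)[N-:4]C(=O)C(F)(F)F.C/[CH:2]=[CH:1]\C>>C[N:8]1[N:5](C)[N:4](C(=O)C(F)(F)F)[C@H:1](C)[C@@H:2]1C`. The step drawn here, read from left to right, is a 1,3-dipolar cycloaddition of an azimine to an alkene. What is the azimine, then? It is a chain of three nitrogens, N8, N5 and N4. N8 carries a methyl group and is joined to N5 by a double bond. N5, the middle atom, carries the second methyl group and the formal positive charge. N4 is joined to N5 by a single bond as drawn, and it carries the formal negative charge and a trifluoroacetyl group: a carbonyl carbon bearing a trifluoromethyl group. And the alkene? C1 and C2 share a double bond, each of them carries one methyl group and one hydrogen, and the two methyl groups stand cis as drawn. Does anything have to be broken? In the drawing, no bond is lost outright. N8-N5 drops to a single bond, and C2-C1 drops to a single bond. What does the saddle point look like? There the reacting atoms form a ring of five atoms, and the shape is endo, with methyl as the reference group on the alkene. What is new in the product? You now have a five-membered ring of three nitrogens and two carbons, with no formal charge on any atom; C1 bears N4 and C2 bears N8, each beside its methyl group and hydrogen. Measured from the separated molecules, the two barriers share one level, B3LYP-D3(BJ)/def2-SVP, which also gave geometries and harmonic frequencies; each gas counts as ideal, 1 atm, 298.15 K; in this class two molecules meet at the saddle point. Three terms lead from the electronic barrier to the free energy of activation: zero-point energy, thermal enthalpy, and minus the temperature times the entropy, each as a change. This step's barrier is 5.8 kcal/mol in electronic energy and 20.9 kcal/mol in free energy: a correction of +15.1 kcal/mol. The entropy term alone comes to +14.4 kcal/mol: at the saddle point two molecules move as one unit, and free motion has turned into vibration. Among 198 steps of this class the correction runs from +14.1 kcal/mol to +16.4 kcal/mol in four cases of five, with +15.4 kcal/mol as its median; the step told here lies inside that range. The rule to carry over: electronic barrier plus 15.4 kcal/mol gives the barrier in free energy, within 1.3 kcal/mol for at least four in five counted steps. The rule's answer for this step is 21.2 kcal/mol, the calculated barrier 20.9 kcal/mol; they part by 0.3 kcal/mol: inside the margin. With the geometries unchanged, a better level, ωB97M-V/def2-TZVP, gives this step an electronic barrier of 13.4 kcal/mol.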